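The forecaster could see the drawn structures, the list of changing bonds, the level and the medium; it could not see any computed number. The drawn reaction is `CC(=O)O/[C:1]([CH:3]=[CH2:8])=[CH:5]/[CH:6]=[C:4]=O>>CC(=O)O[C:1]1=[CH:3][CH2:8][C:4](=O)[CH:6]=[CH:5]1`. The step drawn here, read from left to right, is a six-electron ring closure of a dienylketene to a cyclohexa-2,4-dienone.

The open chain runs from the methylene end C8 through C3, C1, C5 and C6 to the ketene carbon C4. C3 and C8 form a vinyl group on C1, and C1 also carries the acetate group through its oxygen. C1 is double-bonded to C5, C5 is single-bonded to C6, and C6 is double-bonded to C4, which is in turn double-bonded to the ketene oxygen. On the other side of the arrow, C4-C8 forms and closes the chain. C6-C5 and C1-C3 each rise to a double bond, while C4-C6, C5-C1 and C3-C8 each drop to a single bond. No bond breaks. The drawn product holds a six-membered ring. In that ring C4 is the ketone carbon, C8 remains a methylene group, and C1 keeps the acetate group.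

The forecaster reasoned that a ketene carbon should be a good terminus for this closure. It argued that C4 should be linear and electrophilic, with its in-plane orbital largely uninvolved; that last point is probably mistaken, since a ketene carbon is electrophilic through its in-plane C=O pi* orbital. The forecaster expected a strongly exothermic step because a cumulated chain would give way to a conjugated dienone. The acetate group on C1 was thought to act as a pi donor toward the diene part of the chain, and that donation should suit the electron-poor ketene carbon. The forecaster judged that the double bond between C1 and C5 would already have the geometry needed for closure. It assumed that the organisational cost would come only from rotating the vinyl group and bending the chain. The forecaster concluded that these factors should all keep the barrier down. The forecaster reasoned that so exothermic a step should have an early transition state. It expected the forming bond between C4 and C8 to be still long at that point, with the ketene only beginning to bend.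

The energies come next. The level is ωB97M-V/def2-TZVP//B3LYP-D3(BJ)/def2-SVP in the gas phase and the energies are given in electronic energy, unless something else is named; a barrier is counted from the reactant at its lowest located minimum. For the whole step the calculation finds a reaction energy in electronic energy between the separate, relaxed molecules of the two sides at ωB97M-V/def2-TZVP//B3LYP-D3(BJ)/def2-SVP in the gas phase that comes to -26.3 kcal/mol. The climb on the way is a 14.7 kcal/mol barrier in electronic energy above the reactant at its lowest located minimum at ωB97M-V/def2-TZVP//B3LYP-D3(BJ)/def2-SVP in the gas phase. The blind forecast of 11.0 kcal/mol for the barrier in electronic energy above the reactant at its lowest located minimum at ωB97M-V/def2-TZVP//B3LYP-D3(BJ)/def2-SVP in the gas phase came out 3.7 kcal/mol too low.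

The vibrational analysis of the saddle point shows a single imaginary frequency of 503i cm-1. Along the path the bonds change in one stage.

The new ring bond is the geometric question. The optimised structures have C4-C8 measuring 1.53 Å at the product end of the path and C4-C8 measuring 2.21 Å at the transition state. The forecast of 2.25 Å for C4-C8 came out 0.04 Å too long, which counts as a hit.

Charges and bond orders describe the electronic side of the closure. By bond order is meant the Wiberg bond order in the IAO basis, by charge the IAO charge, at B3LYP-D3(BJ)/def2-SVP. The ketene carbon carries a charge of 0.44 e on C4 at the reactant end of the path and a charge of 0.40 e on C4 at the transition state. The methylene end carries a charge of -0.28 e on C8 at the reactant end of the path and a charge of -0.32 e on C8 at the transition state.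

The new bond comes with a C4-C8 bond order of 0.28, and C4-C8 has made 28% of its change in bond order. The two chain bonds that end as ring double bonds show a C6-C5 bond order of 1.29 and a C1-C3 bond order of 1.24. The remaining three bonds of the chain stand at a C4-C6 bond order of 1.45, a C5-C1 bond order of 1.51 and a C3-C8 bond order of 1.60. As for the position of this point on the path, the blind forecast that the transition state would be early holds: the transition state is early.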